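I read the structures first. The reactant is `C/[C:9]([C:3](N)=[C:5]=O)=[CH:2]/N`. C2 is a terminal alkene carbon that carries an amino group and one hydrogen. C9 is its partner in the double bond and carries a methyl group. C9 is joined to C3, which carries a second amino group. C3 is doubly bonded to C5, and C5 is doubly bonded to oxygen. The chain of reacting atoms therefore runs C2, C9, C3, C5.

Now the product, `C[C:9]1=[C:3](N)[C:5](=O)[C@H:2]1N`. These four carbons make a ring of four atoms. C2-C5 forms. C9-C2 drops to a single bond. C3-C9 rises to a double bond. C3-C5 drops to a single bond. The oxygen on C5 stays doubly bonded and ends as a ring ketone. One new bond, three bonds shifted.

What would one expect from this alone? The forecaster mistakenly reasoned that the amino group on C2 pushes electron density onto that carbon, whereas an enamine nitrogen makes the far carbon, here C9, the nucleophilic one. It reasoned that C5 is electrophilic, so, on its mistaken view of C2, the attack should be easier than in a chain lacking the donor. The forecaster thought that the amino group on C3 damps this and that the methyl group is a spectator. The forecaster assumed a closure that releases some energy, and it expected a barrier under that of the plain parent. For the position, the forecaster argued that the rotation at C2 precedes bonding, so the transition state should be central. The forecaster pictured rotation and bond formation as one coupled motion, so the path should run in one stage.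

Now I walk the path. I fix my conventions: unless something else is named, an energy here is an electronic energy at B3LYP-D3(BJ)/def2-SVP in the gas phase, and a barrier is counted from the minimum at the reactant end of the path. Also, by bond order is meant the Wiberg bond order in the IAO basis, by charge the IAO charge.

I watch the gap between C2 and C5 on the way up. The calculation gives a point on the climb: at 24% of the stretch of the path in which the bonds change the electronic energy at B3LYP-D3(BJ)/def2-SVP in the gas phase is 20.4 kcal/mol above the minimum at the reactant end of the path, with C2-C5 at 2.44 Å (bond order 0.17).

Where is the top? I take it from the calculation: the transition state lies at 46% of the stretch of the path in which the bonds change. On the position: the blind forecast that the transition state would be central does not hold: judged by how far the bond changes have come, the transition state is early.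

How high is the top? The calculation gives a barrier in electronic energy above the minimum at the reactant end of the path at B3LYP-D3(BJ)/def2-SVP in the gas phase that comes to 25.5 kcal/mol. A second level on the same geometry gives a barrier in electronic energy above the minimum at the reactant end of the path at ωB97M-V/def2-TZVP//B3LYP-D3(BJ)/def2-SVP in the gas phase that comes to 28.5 kcal/mol. On the height: the blind forecast of 15.0 kcal/mol for the barrier in electronic energy above the minimum at the reactant end of the path at B3LYP-D3(BJ)/def2-SVP in the gas phase came out 10.5 kcal/mol too low.

I go past the top and look at the same pair of atoms again. The calculation gives a point on the far side: at 73% of the stretch of the path in which the bonds change the electronic energy at B3LYP-D3(BJ)/def2-SVP in the gas phase is 16.6 kcal/mol above the minimum at the reactant end of the path, with C2-C5 at 1.91 Å (bond order 0.67).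

One question is left, the shape of the path. On that: the blind forecast that the path would run in one stage holds: along the path the bonds change in one stage.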